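`C/N=[C:2](N)/[C:8](N)=[N:5]/O`

Two bonds carry this step: C2-N5 forms and C8-C2 breaks. In the starting material `C/N=[C:2](N)/[C:8](N)=[N:5]/O` the two central carbons, C2 and C8, are joined directly. C2 bears an amino group and the methylimine nitrogen. C8 bears an amino group and is doubly bonded to N5, the oxime nitrogen with its hydroxyl group. In the product `C/N=[C:2](\N)[N:5](O)[C-:8]=[NH2+]` the amidine carbon C2 is attached to N5, so the whole amidine unit has moved from carbon to the neighbouring nitrogen. C8 is drawn with a formal negative charge, next to a positively charged nitrogen that holds two hydrogens. N5 keeps its hydroxyl group and stays bonded to C8.

The saddle point and the minima on both sides of it were optimised at B3LYP-D3(BJ)/def2-SVP, and the other levels are single points on those geometries. A chemist who reads a barrier in a paper reads it at some level. How high is the barrier for this shift at the level of the geometries? What do the other two levels give for the same saddle point? Is the product as costly in energy as its drawn charges look?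

For what comes next, energies are given in electronic energy at B3LYP-D3(BJ)/def2-SVP in the gas phase, unless something else is named, and a barrier is counted from the minimum at the reactant end of the path. For the climb to the saddle point, on the geometries optimised at B3LYP-D3(BJ)/def2-SVP, the saddle point's and those of the minima on both sides, the barrier in electronic energy above the minimum at the reactant end of the path in the gas phase comes to 71.7 kcal/mol at B3LYP-D3(BJ)/def2-SVP, 71.2 kcal/mol at B3LYP/def2-SVP and 70.7 kcal/mol at ωB97M-V/def2-TZVP.

Then the energy of the charge-separated product against the starting oxime. The level of the geometries yields a reaction energy of 24.7 kcal/mol in electronic energy between the minima at the two ends of the path at B3LYP-D3(BJ)/def2-SVP in the gas phase. With the dispersion term left out, the calculation has a reaction energy of 24.4 kcal/mol in electronic energy between the minima at the two ends of the path at B3LYP/def2-SVP//B3LYP-D3(BJ)/def2-SVP in the gas phase. The third level returns a reaction energy of 25.2 kcal/mol in electronic energy between the minima at the two ends of the path at ωB97M-V/def2-TZVP//B3LYP-D3(BJ)/def2-SVP in the gas phase.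

Now the shifts in the barrier against the level of the geometries, in the same order. As for the dispersion term, at B3LYP-D3(BJ)/def2-SVP, in electronic energy, the D3(BJ) dispersion term moves the barrier, counted from the minimum at the reactant end of the path, by 0.5 kcal/mol, which counts as about the same. As for the third level, in electronic energy in the gas phase, the change from B3LYP-D3(BJ)/def2-SVP to ωB97M-V/def2-TZVP//B3LYP-D3(BJ)/def2-SVP moves the barrier, counted from the minimum at the reactant end of the path, by 0.9 kcal/mol, which counts as about the same.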